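`COc1cc2c(cc1C)N(C)C(=O)/C2=C/c1c2cc(OC)c(C)cc2n(C)[c:4]1[Cl:2].c1cc[c:8]([O-:1])cc1`

Bonds to track: C4-O1 forms and C4-Cl2 breaks in `COc1cc2c(cc1C)N(C)C(=O)/C2=C/c1c2cc(OC)c(C)cc2n(C)[c:4]1[Cl:2].c1cc[c:8]([O-:1])cc1>>COc1cc2c(cc1C)N(C)C(=O)/C2=C/c1c2cc(OC)c(C)cc2n(C)[c:4]1[O:1][c:8]1ccccc1.[Cl-:2]`. The step is an attack by an anionic nucleophile at an aromatic carbon that carries a halogen.

Now the neighbours of the reacting carbon. C4 is a member of a five-membered ring and is bonded to three atoms: Cl2, the ring nitrogen, which carries a methyl group, and a ring carbon. That ring carbon carries an alkene link to a second fused ring system, whose five-membered ring holds a carbonyl group and a methylated nitrogen. The five-membered ring around C4 is fused to a benzene ring with a methoxy group and a methyl group on it. On the other partner, O1 carries the formal negative charge and is bonded to C8 of the phenyl ring. In the products that charge stands on the chloride, and O1 bridges C4 and C8.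

Open points for the saddle point. Which partner gives up charge there? How long are C4-O1 and C4-Cl2? What are their bond orders? What is the bond order of C8-O1, drawn single on both sides? And how high does the barrier lie, and where does the step finish?

A note for all of this: bond orders (Wiberg) and charges stem from GFN2-xTB.

Charge comes up here: the phenoxide has given up charge at the saddle point, and the substrate has taken up charge at the transition state.

Next the geometry. The reactant side has C4-Cl2 of length 1.71 Å at the path's reactant end. The saddle point has 1.91 Å for C4-O1 and 1.75 Å for C4-Cl2 in the transition structure. The product side has C4-O1 of length 1.36 Å at the product end.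

Now the bonding in the saddle point itself, which carries a C4-O1 bond order of 0.39 at the transition state beside a C4-Cl2 bond order of 0.95. On the other side of the oxygen, the same structure has a C8-O1 bond order of 1.23.

Now the energies: barriers count from the complex of the two partners, as gas-phase electronic energy, save where noted. Behind energies and geometries stands a neural network potential, OrbMol v2. For this step the calculation yields a barrier of 10.7 kcal/mol. The step closes with a reaction energy that comes to -21.2 kcal/mol between the minima at either end, with the products together as one complex. A single initial conformer underlies the barrier. The potential was fitted to ωB97M-V/def2-TZVPD. A fit to DFT on similar steps lowered the energy of the saddle point by three tenths of a kcal/mol.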